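The 2-pyridyl member is `[CH3:3][OH:9].FC(F)[C:7](c1ccccn1)=[O:8]>>[CH2:3]=[O:9].FC(F)[C@@H:7](c1ccccn1)[OH:8]`, and the 1,3-dioxolan-2-yl member is `[CH3:3][OH:9].FC(F)[C:7](C1OCCO1)=[O:8]>>[CH2:3]=[O:9].FC(F)[C@H:7](C1OCCO1)[OH:8]`. One class holds both reactions shown: taken from left to right as drawn, either one is an uncatalysed transfer of two hydrogens from an alcohol to a carbonyl group.

Both members start from the same alcohol, `[CH3:3][OH:9]`, in which C3 carries H3 and O9 carries H9. On the left-hand side of each, that alcohol stands beside a ketone whose carbonyl group is made up of C7 and O8, with a difluoromethyl group on C7. On the right-hand side of each stand the aldehyde `[CH2:3]=[O:9]` and a secondary alcohol built on C7. The right-hand side has two bonds that the left-hand side lacks, H3-C7 and H9-O8. Two bonds of the left-hand side are gone, H3-C3 and O9-H9. C3-O9 rises to a double bond, and C7-O8 drops to a single bond.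

One group differs between the members. In the 2-pyridyl member, C7 bears a six-membered ring with one nitrogen, joined through the ring carbon next to that nitrogen. In the 1,3-dioxolan-2-yl member, C7 bears a five-membered ring with two oxygens, joined through the ring carbon between them. On both sides of each reaction this group sits directly on C7, an atom whose bonds change. C3 and O9 stand in the other molecule.

For both members the reaction energy is taken between the separate, relaxed molecules of the two sides, right-hand side less left-hand side; two reaction energies within 1.0 kcal/mol of each other are too close to call; otherwise the more negative one is named as the lower; the level B3LYP-D3(BJ)/def2-SVP and the gas phase are common to the four reaction energies; the four numbers rest on the structures optimised at B3LYP-D3(BJ)/def2-SVP, on which the harmonic frequencies are computed at the same level; in the zero-point-corrected energy each molecule's electronic energy is raised by the zero-point energy of its harmonic vibrations. The reaction energies in electronic energy are -1.5 kcal/mol (the 2-pyridyl member) and -5.6 kcal/mol (the 1,3-dioxolan-2-yl member), so that the 1,3-dioxolan-2-yl member lies 4.1 kcal/mol lower. In the zero-point-corrected energy, -2.1 kcal/mol is computed as the reaction energy of the 2-pyridyl member, -5.8 kcal/mol as that of the 1,3-dioxolan-2-yl member: a difference of 3.7 kcal/mol, and the 1,3-dioxolan-2-yl member lies lower. On paper, the 1,3-dioxolan-2-yl member's reaction forwards and the 2-pyridyl member's backwards add up to an exchange, whose energy is the 1,3-dioxolan-2-yl member's reaction energy less the 2-pyridyl member's. Between electronic energy and the zero-point-corrected energy the shifts in reaction energy are -0.6 kcal/mol for the 2-pyridyl member, -0.2 kcal/mol for the 1,3-dioxolan-2-yl member: the difference goes from -4.1 kcal/mol to -3.7 kcal/mol, a change of 0.4 kcal/mol. In this class, where 242 pairs of 215 reactions are counted, this change of the kind of energy shifts a reaction energy by 0.3 kcal/mol and the difference within a pair by 0.2 kcal/mol, median sizes; in eight pairs out of ten the difference changes by at most 0.4 kcal/mol; for the 153 pairs that can be ranked in electronic energy, the ranking in the zero-point-corrected energy is the same in 145, reversed in none and too close to call in 8; that count includes this pair. If the pair is a new one of this class, carry the difference in electronic energy over unchanged; eight times out of ten the difference in the zero-point-corrected energy lies within 0.4 kcal/mol of that; in 145 of the 153 ranked pairs the lower member stays the same; the 0.2 kcal/mol of a difference compares with 0.3 kcal/mol for a reaction energy on its own: larger, though not double; the accuracy of the harmonic treatment is not what these counts test. The rule, applied to this pair, misses by 0.4 kcal/mol, within the 0.4 kcal/mol allowed; the ranking is the same both times: the 1,3-dioxolan-2-yl member lies lower in electronic energy and in the zero-point-corrected energy.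

How often such an estimate holds was counted on some computed cases of the class; for further cases it may hold less often.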